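`Cl[C:6]#[N+:9][O-:8].COc1ccc(C[C:2]#[CH:4])cc1`

Start with what hangs on the reacting atoms. In the nitrile oxide, C6 carries a chlorine and is triple-bonded to N9; N9 has a formal plus charge and carries O8, the terminal atom, with a formal minus charge. The chlorine is the only substituent on this carbon end. In the alkyne, the triple bond is C4-C2. C4 is the terminal carbon and bears one hydrogen. C2 bears a methylene group, and that methylene leads to a benzene ring with a methoxy group in the para position. The reaction as drawn: `Cl[C:6]#[N+:9][O-:8].COc1ccc(C[C:2]#[CH:4])cc1>>COc1ccc(C[c:2]2[o:8][n:9][c:6](Cl)[cH:4]2)cc1`.

As drawn, from left to right, this step is a 1,3-dipolar cycloaddition of a nitrile oxide to an alkyne.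

Two bonds form, and both join the two molecules. C6-C4 is the new bond from the chlorine-bearing carbon to the terminal alkyne carbon. O8-C2 is the new bond from the oxygen to the alkyne carbon that bears the methylene. C6-N9, triple as drawn, drops to a double bond, and C4-C2, also triple as drawn, drops to a double bond. The formal charges on N9 and O8 are gone in the product. The bonds to the chlorine, to the hydrogen on C4 and to the methylene stay in place, and the methoxy-bearing ring takes no part in the drawn changes. At the saddle point, C6, N9, O8, C2 and C4 form a ring of five atoms. The product has a new five-membered isoxazole ring, with the chlorine on C6, the hydrogen on C4 and the methylene on C2.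

Both barriers are electronic energies in the gas phase, counted from the separated molecules, on geometries from B3LYP-D3(BJ)/def2-SVP. 9.9 kcal/mol at B3LYP/def2-SVP, 5.3 kcal/mol at B3LYP-D3(BJ)/def2-SVP: this step's barrier moves by -4.6 kcal/mol between the two. The class's own record, 118 steps computed alike: a median move of -6.8 kcal/mol, eight of ten from -8.5 kcal/mol to -5.2 kcal/mol: this step lies over the upper end of that span. Add the class's median to a barrier at B3LYP/def2-SVP: in eight of ten or more of these steps the sum lay within 1.7 kcal/mol of the barrier at B3LYP-D3(BJ)/def2-SVP; on a next step of the class allow for as much. For this step the sum is 3.1 kcal/mol and the barrier at B3LYP-D3(BJ)/def2-SVP 5.3 kcal/mol: 2.2 kcal/mol apart, outside the allowance; without the median added the miss is 4.6 kcal/mol; this step is itself among the 118 steps counted.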